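`C[C:3](=O)[N:1](C)/[C:7](C)=[N:5]/C1CCC1`

Start with the reactant. An acetyl group sits on N1, with C3 as its carbonyl carbon, and N1 also carries a methyl group and a single bond to C7. C7 bears a methyl group of its own and stands between the two nitrogens, with a double bond to N5. N5 carries a cyclobutyl group and has no acyl group on it. The step as drawn: `C[C:3](=O)[N:1](C)/[C:7](C)=[N:5]/C1CCC1>>C[C:3](=O)[N:5](C1CCC1)/[C:7](C)=[N:1]/C`.

The step drawn here, read from left to right, is a 1,3-shift of an acyl group between the two nitrogens of an amidine.

Reading the two sides against each other: C3-N5 forms and C3-N1 breaks. N1-C7 rises to a double bond, and C7-N5 drops to a single bond. The methyl group on C7 stays where it is, and so does each group on the two nitrogens apart from the acyl group.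

Open questions for these notes. How high is the saddle point of this step? One saddle point can be quoted as several numbers, all correct, so what does "the barrier" mean here? From which minimum does the count start, and what becomes of the number when the energy is taken at another level on the same geometries?

My convention for what comes next: barriers are counted from the reactant at its lowest located minimum; unless something else is named they are given in electronic energy, in the gas phase, at ωB97M-V/def2-TZVP//B3LYP-D3(BJ)/def2-SVP. For this saddle point the calculation gives a 31.4 kcal/mol barrier in electronic energy above the reactant at its lowest located minimum at ωB97M-V/def2-TZVP//B3LYP-D3(BJ)/def2-SVP in the gas phase.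

Now the starting point. One molecule takes part, so the count has no separated partners to begin from. The minimum at the reactant end of the path is a starting point of its own. Measured from there, the same saddle point has a 30.1 kcal/mol barrier in electronic energy above the minimum at the reactant end of the path at ωB97M-V/def2-TZVP//B3LYP-D3(BJ)/def2-SVP in the gas phase.

Now the level, with the structures left untouched. The barrier in electronic energy above the reactant at its lowest located minimum in the gas phase, always with the saddle point and the minima on both sides as optimised at B3LYP-D3(BJ)/def2-SVP, comes to 30.2 kcal/mol at B3LYP-D3(BJ)/def2-SVP, 34.0 kcal/mol at M06-2X/6-31G(d), 33.4 kcal/mol at M06-2X/def2-TZVP, 29.8 kcal/mol at ωB97X-D/6-311+G(d,p) and 31.4 kcal/mol at ωB97M-V/def2-TZVP.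

Each entry can also be read against the level of the geometries. Going from B3LYP-D3(BJ)/def2-SVP to M06-2X/6-31G(d)//B3LYP-D3(BJ)/def2-SVP, in electronic energy in the gas phase, raises the barrier, counted from the reactant at its lowest located minimum, by 3.8 kcal/mol. Likewise, going from B3LYP-D3(BJ)/def2-SVP to M06-2X/def2-TZVP//B3LYP-D3(BJ)/def2-SVP, in electronic energy in the gas phase, raises the barrier, counted from the reactant at its lowest located minimum, by 3.2 kcal/mol. The last entry to note: going from B3LYP-D3(BJ)/def2-SVP to ωB97X-D/6-311+G(d,p)//B3LYP-D3(BJ)/def2-SVP, in electronic energy in the gas phase, moves the barrier, counted from the reactant at its lowest located minimum, by 0.4 kcal/mol, which counts as about the same.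

Last, where the step leads. C3 now sits on N5, which keeps its cyclobutyl group, and N1 keeps its methyl group and has its double bond to C7. The step has a reaction energy of 2.4 kcal/mol in electronic energy between the minima at the two ends of the path at B3LYP-D3(BJ)/def2-SVP in the gas phase. The step has a reaction energy of 2.2 kcal/mol in electronic energy between the minima at the two ends of the path at ωB97M-V/def2-TZVP//B3LYP-D3(BJ)/def2-SVP in the gas phase.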